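What sits on or next to the reacting atoms of `C=[C:3]=[O:5].C[C:9](C)=[CH:1]N>>C=[C:3]1[O:5][CH:1](N)[C:9]1(C)C`? C1 bears an amino group and one hydrogen, C9 bears two methyl groups, C3 bears a methylene end and no hydrogen, and O5 is a terminal oxygen.

In this step, as in every member of its class, a carbon-carbon bond forms, a carbon-oxygen bond forms, a carbon-carbon double bond becomes a single bond and a carbon-oxygen double bond becomes a single bond; the members are steps that start from two molecules, all from a public data set and recomputed here. Of a structure only the changing bonds, and which of them have an atom in common, decide on membership; 10 non-hydrogen atoms is the largest member's size.

What are the two molecules? One is ketene, `C=[C:3]=[O:5]`, a chain of three heavy atoms in which C3 stands between two double bonds, one to the methylene carbon and one to O5. The other, `C[C:9](C)=[CH:1]N`, is an alkene with a double bond between C9 and C1, and its nitrogen is attached directly to C1.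

Which bonds change, and between which atoms? Two new bonds join the molecules. C9-C3 forms, linking the dimethyl-bearing carbon of the alkene to the central carbon of ketene. C1-O5 forms, linking the amino-bearing carbon to the oxygen. Within the alkene, C9-C1 drops to a single bond. Within ketene, C3-O5 drops to a single bond.

What is new in the product, `C=[C:3]1[O:5][CH:1](N)[C:9]1(C)C`? It has a four-membered ring with one oxygen in it. C3 now bears the ring oxygen and an exocyclic methylene, C1 bears oxygen and nitrogen on the same carbon, and C9 has four carbon neighbours.

B3LYP-D3(BJ)/def2-SVP for energies, geometries and harmonic frequencies alike, ideal gases at 298.15 K and 1 atm each; in this class two molecules meet at the saddle point, and barriers count from the separated molecules. A Gibbs free energy of activation adds to the electronic barrier the changes in zero-point energy, thermal enthalpy and, times minus the temperature, entropy. +15.6 kcal/mol: that is the correction of this step, whose barrier is 18.7 kcal/mol in electronic energy and 34.3 kcal/mol in free energy. At the saddle point the two partners travel and tumble as one body; the free motion that is lost shows in the entropy term, +13.9 kcal/mol by itself. 181 steps of the class are counted: their median correction is +13.7 kcal/mol, and four of five run from +12.1 kcal/mol to +15.3 kcal/mol; this step's correction lies over that range. For a further step of the class: its electronic barrier plus 13.7 kcal/mol, margin 1.6 kcal/mol: enough in at least four of five counted steps. This step's own sum, 32.4 kcal/mol, misses the computed 34.3 kcal/mol by 1.9 kcal/mol: outside the margin.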